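This case begins with what a forecaster could see: the structures of both partners, the bonds that change, the level and medium of the calculation, and what was asked. It could see no number from the calculation. The reaction as drawn is `C=CCNc1[nH]nc2n[n:6]n(-c3ccc(OCC)cc3)c(=O)c12.CNC(=O)[CH2:1][Cl:2]>>C=CCNc1[nH]nc2n[n+:6]([CH2:1]C(=O)NC)n(-c3ccc(OCC)cc3)c(=O)c12.[Cl-:2]`. The drawing shows an SN2 attack on an alkyl halide by the ring nitrogen of a pyridine-type ring. Both reactants are neutral, and in the substrate N6 is bonded to two ring nitrogens, one of which bears the aryl group. In the chloroacetamide, C1 carries Cl2 and stands next to the amide carbonyl. N6-C1 forms and C1-Cl2 breaks, so N6 bears a formal positive charge in the product and Cl2 leaves as chloride.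

The forecaster reasoned that a cationic ring and a chloride anion would arise from two neutral partners, with nothing to stabilise the growing charge separation. It judged N6 a poor nucleophile in a nitrogen-rich ring. The forecaster thought that the carbonyl group would withdraw further density from it. The forecaster expected the allylamino group and the pyrazole ring to give some compensation by pushing density through the fused system. The forecaster thought the adjacent amide carbonyl would activate C1. Contacts between the amide hydrogen and the departing chloride should offset some of the cost of charge separation. The forecaster reasoned that the same contacts would also stabilise the reactants, and that this would add to the barrier. The forecaster concluded with one figure for the barrier after balancing these effects. It reasoned that a weak nucleophile would need close approach for chloride to leave, so it expected a fairly short N6-C1 distance at the saddle point. It expected C1-Cl2 to be stretched from its reactant length.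

Now the calculation. OrbMol v2 (a neural network potential) supplied both geometries and energies. Counting starts at the partners' complex, with gas-phase electronic energy, except where stated. How high does the step stand? This step has a barrier of 40.8 kcal/mol. The blind guess of 33.0 kcal/mol for the barrier lies 7.8 kcal/mol under the calculated value. The path began from a single initial conformer.

The geometry comes next. The three reacting atoms lie with N6-C1-Cl2 at 168° at the saddle. Charges and Wiberg bond orders were taken from GFN2-xTB. The two changing bonds carry a bond order of 0.43 for N6-C1 at the saddle and a bond order of 0.42 for C1-Cl2. For the new bond, the calculation gives N6-C1 of length 1.91 Å at the saddle point, beside N6-C1 of length 1.48 Å in the path's last minimum. The blind guess of 1.95 Å for N6-C1 in the transition state is 0.04 Å longer than the calculated value. For the bond to chlorine, the optimised structures have C1-Cl2 measuring 1.79 Å at the start of the path and C1-Cl2 at 2.44 Å at the transition state. The forecast of 2.35 Å for C1-Cl2 is 0.09 Å shorter than the calculated value. The potential approximates ωB97M-V in def2-TZVPD.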